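The forecaster had before it only the two drawn structures, `C[c:1]1[nH][n:9][cH:3][c:6]1N` and `C[C@@:1]12N[N:9]1[CH:3]=[C:6]2N`, the bonds that change, and the question asked; no number of the calculation was in view. What the drawings show is plain enough. In the reactant, C1 and N9 belong to one five-membered ring and are linked through the nitrogen that bears a hydrogen. C1 carries the methyl group and C6 the amino group. In the product, C1-N9 forms, so a three-membered ring of C1, N9 and that nitrogen is fused to a four-membered ring of C1, N9, C3 and C6. C1 then has four single bonds.

The forecaster reasoned that the cyclic delocalization of the five-membered ring would be given up entirely. It thought that the two small fused rings would be costly to build, and that neither the methyl group nor the amino group could make up for this. The forecaster concluded that the step should cost a great deal of energy, and that the barrier should lie somewhat above the reaction energy. From there it reasoned that the transition state should look like the product, with the ring closure already advanced. The forming bond was accordingly expected to stand closer to its final length than to the starting separation of the two atoms.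

Now to what the calculation gives. On geometry, the saddle point has C1-N9 at 1.91 Å at the transition state, and the path ends with C1-N9 at 1.45 Å at the product end of the path. The reacting atoms C1 and N9 form a ring of three atoms there with the bridging nitrogen, and the path runs in one stage. For the electronic side a convention is needed: charges are IAO charges and bond orders are Wiberg bond orders in the IAO basis, at B3LYP-D3(BJ)/def2-SVP. The calculation finds a C1-N9 bond order of 0.45 at the transition state, and C1-N9 has covered 36% of the way to its product bond order. Around the ring it gives a C1-C6 bond order of 0.95, a C6-C3 bond order of 1.64 and a C3-N9 bond order of 1.15. The charges of the two atoms that join can be read at two points of the path. The calculation gives C1 with a charge of 0.02 e at the reactant end of the path and N9 with a charge of -0.25 e. At the saddle point it gives C1 with a charge of 0.32 e at the transition state and N9 with a charge of -0.40 e.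

The question of height comes next, and it too has its convention: barriers are counted from the minimum at the reactant end of the path; unless something else is named they are given in electronic energy, in the gas phase, at ωB97M-V/def2-TZVP//B3LYP-D3(BJ)/def2-SVP. The calculation gives a barrier of 104.3 kcal/mol in electronic energy above the minimum at the reactant end of the path at ωB97M-V/def2-TZVP//B3LYP-D3(BJ)/def2-SVP in the gas phase. For the step as a whole it gives a reaction energy of 72.6 kcal/mol in electronic energy between the minima at the two ends of the path at ωB97M-V/def2-TZVP//B3LYP-D3(BJ)/def2-SVP in the gas phase.

The verdicts can then be taken item by item. On the length of the new bond, the blind forecast of 1.90 Å for C1-N9 at the transition state came out 0.01 Å too short, which counts as a hit. On the place of the saddle point along the path, the blind forecast that the transition state would be late does not hold: the transition state is early. On the height, the blind forecast of 82.0 kcal/mol for the barrier in electronic energy above the minimum at the reactant end of the path at ωB97M-V/def2-TZVP//B3LYP-D3(BJ)/def2-SVP in the gas phase came out 22.3 kcal/mol too low.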